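`[CoH:5]<-1(<-[C-]#[O+])(<-[P:2](C)(C)C)(<-[CH:4](CCN2C(=O)/C(C(=O)c3c2c(ccc3)C)=C/NC(C)(C)C)=[CH2:3]1)<-[C-]#[O+]`

On both sides of the step the chain on C4 ends at the same ring nitrogen, in a benzene ring fused to a nitrogen ring with two carbonyl groups. A methyl group sits on the benzene ring, and a tert-butylamino methylidene group sits on the carbon between the carbonyls. The step runs as follows: `[CoH:5]<-1(<-[C-]#[O+])(<-[P:2](C)(C)C)(<-[CH:4](CCN2C(=O)/C(C(=O)c3c2c(ccc3)C)=C/NC(C)(C)C)=[CH2:3]1)<-[C-]#[O+]>>[Co:5]([CH2:3][CH2:4]CCN1c2c(cccc2C)C(=O)/C(C1=O)=C\NC(C)(C)C)(<-[C-]#[O+])(<-[C-]#[O+])<-[P:2](C)(C)C`

The step is a hydride shift from cobalt to the inner carbon of a bound alkene. In the drawing, C3 is a terminal methylene and C4 carries the chain, and the two carbons hold Co5 side-on. The ligands of Co5 at the start include trimethylphosphine and two carbon monoxide ligands. At the start P2 stands beside H5 on Co5, and at the end it still stands beside H5. At the start the alkene is already lined up with the bond from Co5 to H5. C4-H5 forms, and Co5-H5 and Co5-C4 pass into an agostic contact. On the drawn end, C3 is an alkyl carbon on Co5 and C4 is a saturated carbon bearing the former H5. The drawing leaves it out, but at the end H5 and C4 are still held by Co5, an agostic contact. The origin of both geometries and energies is OrbMol v2, a neural network potential; OrbMol v2 approximates ωB97M-V/def2-TZVPD, and a small network trained at that level on similar steps corrected geometries and energies alike. The complex was computed as a singlet at all three points.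

The forecaster was given the structures, the type of step, the method and a remark on the start, but no number. The forecaster read the start as a saturated cobalt hydride, with the hydrogen lying in plane with the alkene. It reasoned that the shift left a linear alkyl on an electron-poor metal, which a weak agostic contact from the new chain could only partly rescue. It judged that the carbon monoxide ligands, by pulling electron density from the metal and weakening back-donation to the alkene, kept the migration easy, while the strongly donating phosphine held the alkene somewhat tighter and added some crowding beside the moving hydrogen. It reasoned that the alkyl substituent mattered only modestly, hydrogen being small, and that the remote heterocycle did little. It expected a low barrier, as for a hydride shift with no charge separation. The forecaster judged the step slightly uphill, the new carbon-hydrogen and cobalt-carbon bonds being offset by the lost cobalt-hydrogen bond, the lost alkene hold and the lost saturation at the metal. It pictured the saddle point as tight and agostic-like, with the cobalt-hydrogen bond only modestly stretched and the forming carbon-hydrogen distance still long.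

Gas-phase electronic energy is meant, counted from the starting minimum. The computation gives a 1.7 kcal/mol barrier. A single starting conformer stands behind the barrier. For the barrier the forecast stood at 11.0 kcal/mol, 9.3 kcal/mol too high. Counted from the start, the final form is 5.8 kcal/mol lower. The guess for end minus start, 3.0 kcal/mol, ended up 8.8 kcal/mol too high. The final form faces a return barrier of 7.5 kcal/mol. In one direction, forward or back, the barrier lies near the error of the method.

At the saddle point C4-H5 is 1.64 Å, in the product form 1.19 Å. The guess for C4-H5 at the saddle point, 1.62 Å, ended up 0.02 Å too short. Co5-H5 moves from 1.47 Å in the reactant form to 1.49 Å at the transition state and to 1.70 Å in the product form. For Co5-H5 at the saddle the forecast was 1.53 Å, 0.04 Å too long. At the saddle point Co5-C4 comes to 2.14 Å; it is 2.21 Å in the reactant form and 2.20 Å in the product form. C4-C3 passes from 1.37 Å through 1.40 Å at the saddle point to 1.49 Å, and Co5-C3 runs from 2.06 Å at the saddle point to 1.96 Å in the product form. Co5-P2 is 2.19 Å in the reactant form, 2.21 Å in the transition state and 2.24 Å in the product form. The angle C3-Co5-H5 is 88° at the transition state, and the angle Co5-H5-C4 is 86° in the transition state.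

Limits remain on this account. Zero-point energy is missing from the electronic energies, while a hydrogen moves in this step. Forms with the ligands rearranged were not computed. No other reactive group of the molecule was tested. Which carbon ends on cobalt was set by the drawing and not found by the calculation.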